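`FC(F)(F)[C:9]1=[CH:6][CH2:3]C[CH2:8]1>>FC(F)(F)[C:9]1=[CH:8]C[CH:3]=[CH:6]1.[H][H]`

`COC(OC)[C:9]1=[CH:6][CH2:3]C[CH2:8]1>>COC(OC)[C:9]1=[CH:8]C[CH:3]=[CH:6]1.[H][H]`

The two reactions drawn here belong to one class: read from left to right, each is a loss of dihydrogen from a five-membered ring (a 1,4-elimination across the ring).

The single change between the two structures is the group on C9: the trifluoromethyl member carries a trifluoromethyl group there, a carbon bearing three fluorine atoms, and the dimethoxymethyl member carries a dimethoxymethyl group, a carbon bearing one hydrogen and two methoxy groups. Each reactant is a cyclopentene with that group on one carbon of the ring double bond. Read around the ring, the atoms in both members are C9, C6, C3, an unlabelled methylene carbon and C8, which closes back onto C9; the double bond lies between C9 and C6. C3 carries H3 and C8 carries H8. In both reactions H3-H8 forms, while H3-C3 and C8-H8 break. As drawn, C3-C6 rises to a double bond, C9-C8 rises to a double bond, and C6-C9 drops to a single bond. The changed group stands on C9, which is bonded directly to C8, one of the two carbons that give up a hydrogen; C3 lies two bonds from C9, through C6. The atoms of the group itself take part in none of these bond changes. The products of each reaction are dihydrogen and a cyclopentadiene that bears the group on C9.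

No lower barrier is named where the two lie within 1.0 kcal/mol; every barrier below is an electronic energy in the gas phase; a barrier means, for both members, the height above the reactant at its lowest located minimum; each structure is the one optimised at B3LYP-D3(BJ)/def2-SVP, whatever the level of its energy. The trifluoromethyl member's barrier stands at 66.8 kcal/mol and the dimethoxymethyl member's at 65.7 kcal/mol at M06-2X/def2-TZVP: the dimethoxymethyl member has the lower one, by 1.1 kcal/mol. The trifluoromethyl member comes to a barrier of 65.7 kcal/mol at ωB97M-V/def2-TZVP, the dimethoxymethyl member to one of 64.7 kcal/mol: the two lie 1.0 kcal/mol apart, too close to call. The trifluoromethyl member's barrier moves by -1.1 kcal/mol from M06-2X/def2-TZVP to ωB97M-V/def2-TZVP, the dimethoxymethyl member's by -1.0 kcal/mol; with its sign, as the dimethoxymethyl member's barrier less the trifluoromethyl member's, the gap reads -1.1 kcal/mol and then -1.0 kcal/mol: a move of 0.1 kcal/mol. For the 213 pairs counted in this class, which 178 reactions make up, 1.1 kcal/mol is the median size of a barrier's move and 0.1 kcal/mol that of a gap's; eight of ten gaps move by 0.2 kcal/mol or less; among the 75 pairs with a called gap at M06-2X/def2-TZVP the order is the same at ωB97M-V/def2-TZVP for 65, the other way round for none and too close to call for 10; this pair is one of those counted. Should a further pair of this class come up, the gap at M06-2X/def2-TZVP carries over to ωB97M-V/def2-TZVP as it is, within 0.2 kcal/mol in eight cases of ten; the barriers themselves move at least twice as far: 1.1 kcal/mol in the median against 0.1 kcal/mol; none of these numbers says how accurate either level is. For this pair the gap's move is 0.1 kcal/mol: within the 0.2 kcal/mol of eight in ten; the dimethoxymethyl member has the lower barrier at M06-2X/def2-TZVP; at ωB97M-V/def2-TZVP the two are too close to call.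

How often such an estimate holds was counted on some computed cases of the class; for further cases it may hold less often.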